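Notes to self on `CN(C)[C:4](=[CH2:2])[O:8][CH2:9]/[CH:3]=[CH:6]/C=O>>CN(C)[C:4]([CH2:2][C@H:6](C=O)[CH:3]=[CH2:9])=[O:8]`. The forecaster could see the two drawn structures, the list of bonds that change, and the shape that was asked for. It could see no energy, no length and no bond order. Same position I am in when I only have a sketch.

What the drawing gives: in `[CH2:2]=[C:4]([O:8][CH2:9]/[CH:3]=[CH:6]/C=O)N(C)C` the atoms C2, C4, O8, C9, C3 and C6 stand in a row. C4 carries the dimethylamino group and C6 carries the aldehyde group. C2-C6 forms and O8-C9 breaks. C4-O8 rises to a double bond and C9-C3 rises to a double bond. C2-C4 drops to a single bond and C3-C6 drops to a single bond. The outcome is `C=C[C@@H](C=O)CC(=O)N(C)C`, an amide with a vinyl group at the new stereocentre. At the transition state the reacting atoms form a ring of six atoms, a chair, with the enal part s-trans.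

Now the reasoning from structure alone. The forecaster reasoned that the dimethylamino group would push electron density toward C2 and make that carbon nucleophilic. It reasoned that the same group would support positive character on C4 while the carbon-oxygen bond stretches. The forecaster thought the aldehyde group would pull density out of the alkene and, mistakenly, that this would leave C6 electrophilic; the electrophilic end of that alkene is the β carbon, C3. To the forecaster, on that premise, the two effects should work in the same direction, so the barrier was expected to lie below that of an unsubstituted vinyl ether rearrangement. For the same reason the forecaster expected the new carbon-carbon contact to be somewhat shorter than in the parent case. The breaking carbon-oxygen bond should, in the forecaster's view, be stretched past its normal length as the amide carbonyl develops. The forecaster argued that making a strong amide carbonyl should release energy, so the transition state was expected to come early.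

On to the optimised structures, geometry to begin with. For the new bond, the saddle point has C2-C6 at 2.40 Å at the transition state, against C2-C6 at 1.55 Å at the product end of the path. The blind forecast of 2.22 Å for C2-C6 at the transition state is 0.18 Å shorter than the calculated value. The ether bond starts with O8-C9 at 1.43 Å at the reactant end of the path, and the saddle point has O8-C9 at 1.88 Å at the transition state. On this second distance, the forecast of 2.02 Å for O8-C9 is 0.14 Å longer than the calculated value and counts as a hit.

A convention for what comes next: by bond order is meant the Wiberg bond order in the IAO basis, by charge the IAO charge, at B3LYP-D3(BJ)/def2-SVP. Among the two bonds that are made and broken, C2-C6 stands at 28% of its change in bond order at the transition state, and O8-C9 stands at 50% of its change in bond order. In the calculation, on average the two forming and breaking bonds stand at 39% of their change in bond order. As for where the saddle point sits on the path, the blind forecast that the transition state would be early holds: this is an early transition state. About the sequence, along the path C2-C6 lags behind O8-C9, and the path has a single stage. The ring also shows a synchronicity of 0.72 at the transition state.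

Now the energies, with their convention: energies are given in electronic energy at ωB97M-V/def2-TZVP//B3LYP-D3(BJ)/def2-SVP in the gas phase, unless something else is named, and a barrier is counted from the reactant at its lowest located minimum. The computed change from one side to the other is a reaction energy in electronic energy between the separate, relaxed molecules of the two sides at ωB97M-V/def2-TZVP//B3LYP-D3(BJ)/def2-SVP in the gas phase that comes to -30.6 kcal/mol. The climb to the chair saddle point comes out as a 26.5 kcal/mol barrier in electronic energy above the reactant at its lowest located minimum at ωB97M-V/def2-TZVP//B3LYP-D3(BJ)/def2-SVP in the gas phase. Concerning that height, the blind forecast of 21.0 kcal/mol for the barrier in electronic energy above the reactant at its lowest located minimum at ωB97M-V/def2-TZVP//B3LYP-D3(BJ)/def2-SVP in the gas phase lies 5.5 kcal/mol under the calculated value.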